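Which bonds have to be made and broken in `CCC[NH2+:7][BH3-:9].[CH2:1]=[O:5]>>CCC[NH:7][BH2:9].[CH3:1][OH:5]`? The step drawn here, read from left to right, is a transfer of two hydrogens from an amine borane to a carbonyl group. H7-O5 and H9-C1 form, while H7-N7 and B9-H9 break. What are the molecules? The amine borane `[BH3-:9][NH2+:7]CCC` carries a propyl chain on N7, and N7 also holds H7 and one further hydrogen. You can see that N7 bears the formal plus charge, while B9 bears the formal minus charge and holds H9 and two further hydrogens. Formaldehyde `[CH2:1]=[O:5]` has two hydrogens on C1 and none on O5. Where does each reacting hydrogen go? H7 passes from N7 to O5, H9 passes from B9 to C1, and C1-O5 drops to a single bond. The products are methanol `CO` and the uncharged `[BH2:9][NH:7]CCC`, with one hydrogen on N7 and two on B9.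

Every barrier is taken from the separated molecules; the level is B3LYP-D3(BJ)/def2-SVP throughout, and the kind of energy is electronic; no structure was relaxed in a solvent model: each such model acts on the gas-phase geometries as they are. This step has a barrier of 4.5 kcal/mol in a conductor-like polarizable continuum model of acetonitrile and one of 5.3 kcal/mol in the SMD (solvation model based on density) continuum model of acetonitrile; the shift with the change of model is +0.8 kcal/mol. Taking the 292 counted steps of the class together, the median of the shifts is +1.4 kcal/mol, and +1.1 kcal/mol to +1.6 kcal/mol is the span of eight in ten; this step is one of the counted; it lies below that span. For a further step that belongs to this class, the barrier in the conductor-like model of acetonitrile plus 1.4 kcal/mol serves as the estimate of the one in the SMD model of acetonitrile, in most cases within 0.3 kcal/mol, the span's greatest distance from the median; the margin takes up the spread of the shift: how near a continuum model comes to a real solvent is another matter. On the present step 4.5 kcal/mol plus 1.4 kcal/mol comes out at 5.9 kcal/mol; in the SMD model of acetonitrile the calculation finds 5.3 kcal/mol; the two lie 0.6 kcal/mol apart, outside the margin; with nothing added the gap would be 0.8 kcal/mol.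

How often such an estimate holds was counted on some computed cases of the class; for further cases it may hold less often.

On the same geometries the more reliable ωB97M-V/def2-TZVP puts this step's gas-phase barrier 7.2 kcal/mol higher than B3LYP-D3(BJ)/def2-SVP does.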